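We start with what the board shows. The 3-pyridyl member is `c1ccc([N+:9](=[CH2:6])[O-:2])cc1.c1cncc([C:1]#[CH:4])c1>>c1ccc([N:9]2[CH2:6][CH:4]=[C:1](c3cccnc3)[O:2]2)cc1`, and the dimethoxyboryl member is `c1ccc([N+:9](=[CH2:6])[O-:2])cc1.COB(OC)[C:1]#[CH:4]>>COB(OC)[C:1]1=[CH:4][CH2:6][N:9](c2ccccc2)[O:2]1`. Both use the nitrone `[CH2:6]=[N+:9]([O-:2])c1ccccc1`: a methylene end C6, then N9 with its phenyl ring, then the oxygen O2. The alkyne partners are `[CH:4]#[C:1]c1cccnc1` and `[CH:4]#[C:1]B(OC)OC`. In each of them C4 is the terminal carbon and carries a hydrogen, while C1 carries the group we change. Two bonds form, C6-C4 and O2-C1, and a ring of five atoms closes. So the change sits directly on C1, an atom that gains a bond. The two reactions differ in that one group and in nothing else.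

What should this change do? The forecaster reasoned that the 3-pyridyl ring would pull down the empty orbital of the alkyne by a limited amount. The forecaster thought that boron's empty orbital would conjugate with the triple bond and would pull that alkyne orbital down further. It reasoned that O2 should pass close to the empty boron orbital on its way to C1, and that this contact should stabilize the transition state. The forecaster concluded that the dimethoxyboryl member would have the clearly lower barrier.

For all that follows, the level is ωB97M-V/def2-TZVP//B3LYP-D3(BJ)/def2-SVP in the gas phase, the energies are given in electronic energy and a barrier is counted from the separated molecules, unless something else is named. The blind forecast that the dimethoxyboryl member would have the lower barrier holds: the barrier in electronic energy above the separated molecules at ωB97M-V/def2-TZVP//B3LYP-D3(BJ)/def2-SVP in the gas phase for the dimethoxyboryl member, 5.1 kcal/mol, is lower than that for the 3-pyridyl member, 8.5 kcal/mol. On the width of the gap, the blind forecast of 3.5 kcal/mol for the gap by which the dimethoxyboryl member would lie below the other, both barriers taken in electronic energy above the separated molecules at ωB97M-V/def2-TZVP//B3LYP-D3(BJ)/def2-SVP in the gas phase, came out 0.1 kcal/mol too large, which counts as a hit. Going from one member to the other in the calculation, the barrier in electronic energy above the separated molecules at ωB97M-V/def2-TZVP//B3LYP-D3(BJ)/def2-SVP in the gas phase of the 3-pyridyl member lies 3.4 kcal/mol above that of the dimethoxyboryl member.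

Now we look at each transition state in turn. For this part of the board, bond orders are Wiberg bond orders in the IAO basis, at B3LYP-D3(BJ)/def2-SVP. The changed group stands on C1. Our next question is the bond that closes on that carbon. The two members are about the same in the mean share of their change in bond order that the two forming bonds have made and the share of its change in bond order that O2-C1 has made, all at the transition state. What about the other new bond, at the terminal carbon C4? The share of its change in bond order that C6-C4 has made at the transition state of the 3-pyridyl member, 34%, is smaller than that at the transition state of the dimethoxyboryl member, 41%. Within the dimethoxyboryl member, C6-C4 is further along than O2-C1 at the transition state of the dimethoxyboryl member.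

How evenly do the two forming bonds change? The synchronicity at the transition state of the dimethoxyboryl member, 0.64, is smaller than that at the transition state of the 3-pyridyl member, 0.78. And where on the path do these saddle points sit? The transition state is early in both members.

Where does the step end? In the calculation, the reaction energy in electronic energy between the separate, relaxed molecules of the two sides at ωB97M-V/def2-TZVP//B3LYP-D3(BJ)/def2-SVP in the gas phase for the 3-pyridyl member, -54.3 kcal/mol, is lower than that for the dimethoxyboryl member, -48.8 kcal/mol. Finally, the barrier in electronic energy above the separated molecules at B3LYP-D3(BJ)/def2-SVP in the gas phase for the dimethoxyboryl member, -1.8 kcal/mol, is lower than that for the 3-pyridyl member, 3.1 kcal/mol.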